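I start with what is drawn. One partner is `COC(=O)[C:4](C)=[N+:6]=[N-:3]`. Its carbon C4 carries an ester group and a methyl group. C4 is double-bonded to N6, and N6 is double-bonded to the terminal nitrogen N3. The chain has a formal plus on N6 and a formal minus on N3. The other partner is `CO[C:5]#[C:7]C`. A triple bond joins C5 and C7. C5 carries the methoxy group. C7 carries a methyl group.

Now the fork. The ends of the chain are C4 and N3, and the ends of the triple bond are C5 and C7. I can pair them in two ways, and I write each one down. One pairing is `COC(=O)[C:4](C)=[N+:6]=[N-:3].CO[C:5]#[C:7]C>>COC(=O)[C@@:4]1(C)[N:6]=[N:3][C:5](OC)=[C:7]1C`. C4-C7 forms, N3-C5 forms, and the methoxy-bearing carbon lands at nitrogen. The other pairing is `COC(=O)[C:4](C)=[N+:6]=[N-:3].CO[C:5]#[C:7]C>>COC(=O)[C@:4]1(C)[N:6]=[N:3][C:7](C)=[C:5]1OC`. C4-C5 forms, N3-C7 forms, and the methoxy-bearing carbon lands at carbon. In both, C4-N6 drops to a single bond. In both, two bonds form and a ring closes. I walk round the drawn ring: C4, N6, N3, then C5 and C7 in one order or the other. That makes five atoms. A double bond joins C5 and C7, and another joins N6 and N3.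

The forecaster reasoned from the structures alone. It reasoned, mistakenly, that the ester group would make C4 the electrophilic end of the dipole, a role that normally falls to the terminal nitrogen. It mistook N3 for the nucleophilic end, which in a diazo compound is the carbon, C4. The methoxy group was thought to push the largest occupied-orbital coefficient onto C7. That would leave C5 as the electrophilic carbon of the alkyne. The forecaster expected that C7 would seek C4, and that C5 would seek N3. On those premises, the forecaster argued that the other pairing would be mismatched and less stabilized. The forecaster expected that the path with the methoxy-bearing carbon at nitrogen would have the lower barrier. A clear gap between the two barriers was also expected.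

Now the energies. Unless something else is named, barriers are counted from the separated molecules and given in electronic energy, in the gas phase, at ωB97M-V/def2-TZVP//B3LYP-D3(BJ)/def2-SVP. The blind forecast that the methoxy-bearing carbon at nitrogen path would have the lower barrier does not hold: the barrier in electronic energy above the separated molecules at ωB97M-V/def2-TZVP//B3LYP-D3(BJ)/def2-SVP in the gas phase on the methoxy-bearing carbon at carbon path, 17.5 kcal/mol, is lower than that on the methoxy-bearing carbon at nitrogen path, 20.4 kcal/mol. On the size of the gap, the blind forecast of 5.0 kcal/mol for the gap by which the methoxy-bearing carbon at nitrogen path would lie below the other, both barriers taken in electronic energy above the separated molecules at ωB97M-V/def2-TZVP//B3LYP-D3(BJ)/def2-SVP in the gas phase, came out 7.9 kcal/mol too large. I commit to the computed figure. In the calculation, the barrier in electronic energy above the separated molecules at ωB97M-V/def2-TZVP//B3LYP-D3(BJ)/def2-SVP in the gas phase of the methoxy-bearing carbon at nitrogen path lies 2.9 kcal/mol above that of the methoxy-bearing carbon at carbon path. The methoxy-bearing carbon at carbon path is favoured over the methoxy-bearing carbon at nitrogen path, of the paths computed.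

Next I go to the transition states. I want to see how the ring is closing on each path. In both, the reacting atoms form a ring of five atoms. In both, the transition state is s-trans: the oxygen of the non-reacting carbonyl group on C4 lies on the side of its bond to C4 away from the double bond C4-N6. Now I need a measure of how far a bond has come. By bond order is meant the Wiberg bond order in the IAO basis, at B3LYP-D3(BJ)/def2-SVP. Where does each transition state stand on its path? The transition state is early in both paths.

I take the path with C5 at nitrogen and read its two forming bonds in turn. C4-C7 has made 26% of its change in bond order at the transition state of the methoxy-bearing carbon at nitrogen path. Then the partner bond: N3-C5 has made 24% of its change in bond order. I put the two side by side. C4-C7 and N3-C5 are about equally far along at the transition state of the methoxy-bearing carbon at nitrogen path.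

Now I go to the other path and do the same. C4-C5 has made 29% of its change in bond order at the transition state of the methoxy-bearing carbon at carbon path, and N3-C7 has made 22% of its change in bond order. I keep those two figures as they are and move on to the mean.

Does the mean separate the paths? The mean share of their change in bond order that the two forming bonds have made at the transition state of the methoxy-bearing carbon at carbon path, 26%, and that at the transition state of the methoxy-bearing carbon at nitrogen path, 25%, are about the same. I stop there on that question. What about the balance between the two forming bonds on each path? The synchronicity at the transition state of the methoxy-bearing carbon at carbon path, 0.87, is smaller than that at the transition state of the methoxy-bearing carbon at nitrogen path, 0.96.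

That finishes the saddle points. I still owe the end of each path, the drawn ring itself. The reaction energy in electronic energy between the separate, relaxed molecules of the two sides at ωB97M-V/def2-TZVP//B3LYP-D3(BJ)/def2-SVP in the gas phase on the methoxy-bearing carbon at nitrogen path, -59.6 kcal/mol, is lower than that on the methoxy-bearing carbon at carbon path, -57.2 kcal/mol. One check remains, on the barriers again. The barrier in electronic energy above the separated molecules at B3LYP-D3(BJ)/def2-SVP in the gas phase on the methoxy-bearing carbon at nitrogen path, 15.6 kcal/mol, is higher than that on the methoxy-bearing carbon at carbon path, 14.1 kcal/mol.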